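How high is the barrier of `C/[N+:3]([O-:7])=[CH:5]/C1CC1.N#C[C:9](C#N)=[CH2:6]>>C[N:3]1[O:7][CH2:6][C:9](C#N)(C#N)[C@@H:5]1C1CC1`, and is it one number or several?

Start with the bonds that have to be made and broken. C5-C9 forms and O7-C6 forms, while C5-N3 drops to a single bond and C9-C6 drops to a single bond. As drawn, no pair of atoms comes apart outright: each of the two double bonds keeps a single bond between its atoms.

Now look at where those atoms stand. The nitrone `C/[N+:3]([O-:7])=[CH:5]/C1CC1` has N3 at its centre, bonded to a methyl group, to O7, and by a double bond to C5. N3 carries the formal positive charge and O7 the formal negative one. C5 bears one hydrogen and a cyclopropyl group. That three-membered ring is a spectator, and its bonds stay as they are. The alkene `N#C[C:9](C#N)=[CH2:6]` has two different ends. C6 is a methylene end with two hydrogens, and C9 carries both cyano groups and no hydrogen.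

Next, read the connections. O7 bonds to C6 and C5 bonds to C9, so each end of the chain O7, N3, C5 is tied to one end of the alkene. The oxygen goes to the methylene end, and the carbon with the cyano groups goes to C5. Walking round the new ring gives N3, O7, C6, C9, C5 and back to N3.

The product `C[N:3]1[O:7][CH2:6][C:9](C#N)(C#N)[C@@H:5]1C1CC1` is a five-membered ring of one nitrogen, one oxygen and three carbons. The nitrogen-oxygen bond is single on both sides of the arrow, and the product as drawn has no formal charges. C9 ends up bonded to C5, to C6 and to the two cyano carbons. C5 keeps its hydrogen and its cyclopropyl group, and it is the one stereocentre drawn.

Energies are electronic, at B3LYP-D3(BJ)/def2-SVP; the barrier is counted from the complex of the two partners; each number in a solvent rests on single points at the gas-phase geometries and is set against the gas phase; 0.5 kcal/mol or less counts as about the same. The calculation gives this step a barrier of 8.0 kcal/mol in the gas phase. Acetonitrile lowers the barrier by 3.6 kcal/mol in the conductor-like model and lowers it by 4.4 kcal/mol in SMD. Toluene lowers the barrier by 1.9 kcal/mol in the conductor-like model and lowers it by 1.9 kcal/mol in SMD. In the conductor-like model the barrier comes out 1.7 kcal/mol lower in acetonitrile than in toluene. By charge is meant the IAO charge. The labelled atoms are N3 and O7 of the nitrone, its carbon C5, and the alkene carbons C6 and C9; at them C5-C9 and O7-C6 form, C5-N3 drops to a single bond and C9-C6 drops to a single bond. Signs aside, the labelled atoms bear 0.27 e less charge at the transition state than at the reactant end of the path. Take 100 steps computed alike whose labelled atoms bear over 0.10 e less charge, signs aside, at the transition state: acetonitrile in the conductor-like model lowers the barrier in 31 of them, leaves it about the same in 36 and raises it in 33; this step is among the 31 with the lower barrier; in SMD acetonitrile lowers this step's barrier.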